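In `CS[C:9](=[S:6])[O:2][CH2:4]/[CH:8]=[CH:3]/c1cccc(C(F)(F)F)c1>>CS[C:9]([S:6][C@@H:3](c1cccc(C(F)(F)F)c1)[CH:8]=[CH2:4])=[O:2]`, the carbon C9 carries a methylsulfanyl group, the doubly bonded sulfur S6 and the oxygen O2. O2 is joined to the methylene carbon C4, C4 is joined to C8, and C8 is doubly bonded to C3, which bears a phenyl ring with a trifluoromethyl group at its meta position. On the product side, S6 is bonded to C3, which still holds that ring, C8 carries C4 as a methylene end, and C9 is doubly bonded to O2. The step drawn here, read from left to right, is a [3,3] rearrangement of an O-allylic thiono compound to the S-allylic thiolo compound, drawn as one step.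

The drawn change can be read bond by bond. S6-C3 forms and O2-C4 breaks. C9-O2 rises to a double bond, while S6-C9 drops to a single bond. C4-C8 rises to a double bond, while C8-C3 drops to a single bond. At the saddle point the reacting atoms form a ring of six atoms, and its shape is a boat. The saddle point and the minima on both sides were optimised at B3LYP-D3(BJ)/def2-SVP, and every other level named here is a single point on those geometries. How high is the barrier, and how far does the number differ from level to level? What reaction energy belongs to the step?

Here the level is B3LYP-D3(BJ)/def2-SVP in the gas phase, energies are told in electronic energy and a barrier is measured from the reactant at its lowest located minimum, save where something else is named. For the height of the barrier, one set of structures, the saddle point and the minima on both sides as optimised at B3LYP-D3(BJ)/def2-SVP, gives a barrier in electronic energy above the reactant at its lowest located minimum in the gas phase of 23.0 kcal/mol at B3LYP-D3(BJ)/def2-SVP, 29.8 kcal/mol at B3LYP/def2-SVP, 32.6 kcal/mol at M06-2X/6-31G(d), 26.9 kcal/mol at PBE0-D3(BJ)/def2-TZVP and 31.1 kcal/mol at ωB97X-D/def2-SVP.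

The two ends of the step come next. At the geometry's own level the calculation finds a reaction energy of -6.8 kcal/mol between the reactant and the product, each at its lowest located minimum, in electronic energy at B3LYP-D3(BJ)/def2-SVP in the gas phase. Beside it stand a reaction energy of -4.7 kcal/mol between the reactant and the product, each at its lowest located minimum, in electronic energy at B3LYP/def2-SVP//B3LYP-D3(BJ)/def2-SVP in the gas phase and a reaction energy of -4.9 kcal/mol between the reactant and the product, each at its lowest located minimum, in electronic energy at M06-2X/6-31G(d)//B3LYP-D3(BJ)/def2-SVP in the gas phase. Next come a reaction energy of -8.8 kcal/mol between the reactant and the product, each at its lowest located minimum, in electronic energy at PBE0-D3(BJ)/def2-TZVP//B3LYP-D3(BJ)/def2-SVP in the gas phase and a reaction energy of -7.3 kcal/mol between the reactant and the product, each at its lowest located minimum, in electronic energy at ωB97X-D/def2-SVP//B3LYP-D3(BJ)/def2-SVP in the gas phase.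

How large is the step from the geometry's own level to each of the others, taken in the order used for the barriers? First, set against B3LYP-D3(BJ)/def2-SVP, B3LYP/def2-SVP//B3LYP-D3(BJ)/def2-SVP raises the barrier, counted from the reactant at its lowest located minimum, by 6.8 kcal/mol; both barriers are in electronic energy in the gas phase. Next, set against B3LYP-D3(BJ)/def2-SVP, M06-2X/6-31G(d)//B3LYP-D3(BJ)/def2-SVP raises the barrier, counted from the reactant at its lowest located minimum, by 9.6 kcal/mol; both barriers are in electronic energy in the gas phase. Then, set against B3LYP-D3(BJ)/def2-SVP, PBE0-D3(BJ)/def2-TZVP//B3LYP-D3(BJ)/def2-SVP raises the barrier, counted from the reactant at its lowest located minimum, by 3.9 kcal/mol; both barriers are in electronic energy in the gas phase. Finally, set against B3LYP-D3(BJ)/def2-SVP, ωB97X-D/def2-SVP//B3LYP-D3(BJ)/def2-SVP raises the barrier, counted from the reactant at its lowest located minimum, by 8.1 kcal/mol; both barriers are in electronic energy in the gas phase.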